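`C[Se@@:2](=[O:6])[CH:4]1CC(C(F)F)(C(F)F)[CH2:5]1`

The ring of atoms in which the bonds change has five members, Se2, O6, H5, C5 and C4, and the reaction as drawn is `C[Se@@:2](=[O:6])[CH:4]1CC(C(F)F)(C(F)F)[CH2:5]1>>C[Se:2][OH:6].FC(F)C1(C(F)F)C[CH:4]=[CH:5]1`. As drawn, from left to right, this step is a selenoxide syn elimination.

The left side is one molecule, `C[Se@@:2](=[O:6])[CH:4]1CC(C(F)F)(C(F)F)[CH2:5]1`, a four-membered carbon ring in which C4 and C5 are neighbours. C4 carries the selenium atom Se2, which is doubly bonded to the oxygen O6 and bears a methyl group. C5 is a ring methylene, and H5 is one of its two hydrogens. Two difluoromethyl groups stand on the ring carbon next to C5, and a further ring methylene lies next to C4.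

The right side is two molecules. The smaller, `C[Se:2][OH:6]`, holds Se2 with its methyl group and a hydroxyl group made up of O6 and the former H5. The other, `FC(F)C1(C(F)F)[CH:5]=[CH:4]C1`, is a four-membered carbon ring with a double bond between C4 and C5. One bond is new on the product side: H5-O6 forms. Two bonds are gone: H5-C5 breaks, and C4-Se2 breaks, which parts the selenium fragment from the ring. C5-C4 rises to a double bond. Se2-O6 drops to a single bond.

In this class one molecule becomes two; a single level serves throughout, B3LYP-D3(BJ)/def2-SVP in the gas phase, for geometries and harmonic frequencies too; a reaction energy here is the product side's energy less the reactant side's, taken between the separate, relaxed molecules of the two sides. The correction of this step is -2.3 kcal/mol: its reaction energy is 10.3 kcal/mol in electronic energy and 8.0 kcal/mol with zero-point energy. Every vibration keeps some energy even at absolute zero, its zero-point energy, and the correction is the change of that energy; one molecule ends as two, so some vibrations have turned into free motion, and the product side holds less zero-point energy. Taking every class together, over 8,900 computed steps in which one molecule becomes two, none larger than 27 non-hydrogen atoms, the corrections have -3.7 kcal/mol as their median, and four in five of them lie from -5.0 kcal/mol to -2.4 kcal/mol; a step of an unknown class can go by the rule by the count of molecules: take 3.7 kcal/mol off its electronic reaction energy, with a margin of 1.3 kcal/mol. The 158 steps counted for this class have their median correction at -2.3 kcal/mol, and four in five of the corrections lie between -2.7 kcal/mol and -1.9 kcal/mol; the step told here stands inside that range. The reaction energy with zero-point energy of a further step of this class is estimated as its electronic reaction energy less 2.3 kcal/mol, the margin being 0.4 kcal/mol (how far that range reaches from its median: at least four in five of the counted steps stay within that margin); such a margin covers the correction alone and says nothing of how accurate either reaction energy is. On this step the rule by the count of molecules gives 6.6 kcal/mol against 8.0 kcal/mol computed: 1.4 kcal/mol apart, outside the count's margin of 1.3 kcal/mol. With the class's median, 10.3 kcal/mol less 2.3 kcal/mol, the estimate for this step, 8.0 kcal/mol, meets the computed value to the tenth; the nearer estimate is the class's.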